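Which bonds must change, and at which atoms, in `COc1ccc(CC[S@@H+:8][SiH2-:2])cc1>>COc1ccc(CC[S:8][SiH3:2])cc1`? Si2-H8 has to be made and S8-H8 has to be broken, and H8 is the atom that these two bonds share. As drawn, from left to right, this step is a shift of a hydrogen from sulfur to silicon in the Lewis adduct of a silylene with a single thiol molecule, the second half of the insertion into the S-H bond, computed in the gas phase. The reactant is one molecule with two opposite formal charges on neighbouring atoms: S8 is drawn as a sulfonium centre with a formal plus charge, and Si2 as a silicon with a formal minus charge. S8 bears H8 and also the side chain, in which two methylene groups link it to a benzene ring with a methoxy group in the para position. Si2 carries two hydrogens, neither of them the former H8. In the reactant H8 and Si2 are both bonded to S8, and the new bond therefore joins two neighbours of S8. The product is again one molecule, a neutral silyl sulfide, and the two sides are isomers. In the product the former H8 stands on Si2, which carries three hydrogens, and S8 carries none. Neither S8 nor Si2 has a formal charge in the product as drawn. A reaction energy here is the product side's energy less the reactant side's, taken between the reactant and the product, each at its lowest located minimum; in this class one molecule becomes another; the geometries, the harmonic frequencies and the energies all come from one level, B3LYP-D3(BJ)/def2-SVP in the gas phase. This step has an electronic reaction energy of -41.9 kcal/mol; with zero-point energy it stands at -41.1 kcal/mol: a correction of +0.8 kcal/mol. Zero-point energy is what vibrations hold even at absolute zero, and the correction is its change from the reactant side to the product side; no molecule is gained or lost here, so the correction reflects stiffer or softer vibrations, not more or fewer of them. Over 17,607 computed steps of every class in which one molecule becomes another (up to 26 non-hydrogen atoms), 0.0 kcal/mol is the median correction, and from -0.9 kcal/mol to +1.9 kcal/mol lie four in five; a step of an unknown class can go by the rule by the count of molecules: its electronic reaction energy alone, with a margin of 1.9 kcal/mol. Taken by itself, this class has 141 counted steps with a median correction of +0.8 kcal/mol, and +0.7 kcal/mol to +1.0 kcal/mol holds four in five; this step lies inside that range. The reaction energy with zero-point energy of a further step of this class is estimated as its electronic reaction energy plus 0.8 kcal/mol, the margin being 0.2 kcal/mol (how far that range reaches from its median: at least four in five of the counted steps stay within that margin); the two margins come from how far the corrections scatter; the error of the level itself is in neither. On this step the rule by the count of molecules adds nothing: -41.9 kcal/mol against -41.1 kcal/mol computed, 0.8 kcal/mol apart, inside the count's margin of 1.9 kcal/mol. The class's rule on this step: -41.9 kcal/mol plus 0.8 kcal/mol gives -41.1 kcal/mol, which is the computed value to the tenth; the nearer estimate is the class's.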